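`CO[Si](OC)(OC)[C:7](=[CH2:8])[CH2:6][Se@@:5](C)=[O:4]`

How much does the barrier of this step change when the level of theory changes?

Begin with the ring of five atoms at the saddle point, O4, Se5, C6, C7 and C8, in the step `CO[Si](OC)(OC)[C:7](=[CH2:8])[CH2:6][Se@@:5](C)=[O:4]>>CO[Si](OC)(OC)[C:7]([CH2:8][O:4][Se:5]C)=[CH2:6]`. As drawn, from left to right, this step is a [2,3]-sigmatropic rearrangement of an allylic sulfoxide or selenoxide (the Mislow-Evans type).

Now read the reactant around those atoms. Se5 carries a methyl group, is doubly bonded to O4 and singly bonded to C6. C6 is joined to C7, which bears the silicon atom with its three methoxy groups and is doubly bonded to C8. On the way to the product, the C8-O4 bond forms and the C6-Se5 bond breaks. C7-C6 rises to a double bond, C8-C7 drops to a single bond, and Se5-O4 drops to a single bond. In the product, O4 stands between C8 and Se5.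

Next, the energies. The saddle point and the minima on both sides were optimised at B3LYP-D3(BJ)/def2-SVP in gas phase. The two other levels, B3LYP-D3(BJ)/6-31G(d) and ωB97X-D/def2-SVP, are single points on those geometries. So keep those structures as they are and ask: how far does the barrier shift with the other basis set, and how far with the other functional on the same basis set? Which way does each shift go?

One convention comes before any number: unless something else is named, an energy here is an electronic energy at B3LYP-D3(BJ)/def2-SVP in the gas phase, and a barrier is counted from the reactant at its lowest located minimum.

Begin with the change of basis set: in electronic energy in the gas phase, the change from B3LYP-D3(BJ)/def2-SVP to B3LYP-D3(BJ)/6-31G(d)//B3LYP-D3(BJ)/def2-SVP moves the barrier, counted from the reactant at its lowest located minimum, by 0.9 kcal/mol, which counts as about the same. The change of functional comes next: in electronic energy in the gas phase, the change from B3LYP-D3(BJ)/def2-SVP to ωB97X-D/def2-SVP//B3LYP-D3(BJ)/def2-SVP raises the barrier, counted from the reactant at its lowest located minimum, by 5.1 kcal/mol.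

What are the barriers themselves? In the calculation, with the saddle point and the minima on both sides kept as optimised at B3LYP-D3(BJ)/def2-SVP, the barrier in electronic energy above the reactant at its lowest located minimum in the gas phase comes to 11.3 kcal/mol at B3LYP-D3(BJ)/def2-SVP, 10.4 kcal/mol at B3LYP-D3(BJ)/6-31G(d) and 16.4 kcal/mol at ωB97X-D/def2-SVP.

Now the reaction energies, on the same structures. For this step the calculation finds a reaction energy of -15.5 kcal/mol in electronic energy between the reactant and the product, each at its lowest located minimum at B3LYP-D3(BJ)/def2-SVP in the gas phase. With the other basis set, the step shows a reaction energy of -15.2 kcal/mol in electronic energy between the reactant and the product, each at its lowest located minimum at B3LYP-D3(BJ)/6-31G(d)//B3LYP-D3(BJ)/def2-SVP in the gas phase. With the other functional, the computed value is a reaction energy of -17.1 kcal/mol in electronic energy between the reactant and the product, each at its lowest located minimum at ωB97X-D/def2-SVP//B3LYP-D3(BJ)/def2-SVP in the gas phase.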